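Let us begin with what the forecaster can see: the reaction as drawn, `COCCN(C(=O)[CH2:9][Cl:5])C(=C(C)C)c1ccc(C)cc1C.C[S-:4]>>COCCN(C(=O)[CH2:9][S:4]C)C(=C(C)C)c1ccc(C)cc1C.[Cl-:5]`, with the two changing bonds given. It has no computed energy and no computed distance.

We read the left side together. C9 is a methylene carbon between the amide carbonyl and Cl5, and S4 carries the negative charge of the methanethiolate. The amide nitrogen also bears a methoxyethyl chain and an alkene carbon with a dimethylphenyl ring. On the right, S4 is bonded to C9 and to its methyl group, and Cl5 is chloride. C9-S4 forms and C9-Cl5 breaks. The step drawn here, read from left to right, is a displacement of chloride from a chloroacetamide by a thiolate.

The forecaster pictured S4 attacking C9 from the side opposite Cl5. It reasoned that the anion should lie bound near the methylene hydrogens and the amide framework. The forecaster argued that the barrier should then count only the climb from that bound adduct to the transition state. It expected the carbonyl to help substantially, with its antibonding orbital mixing into the breaking carbon-chlorine bond. The amide should help less than a ketone would, with nitrogen donation competing. The forecaster thought both bound states would be bimolecular aggregates, with the transition state somewhat tighter.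

For the geometry, the forecaster reasoned that the step should be strongly exothermic. It expected a fairly early transition state from that. Such a picture would leave C9-Cl5 only moderately stretched and C9-S4 long beside its product length.

Now we turn to the calculation. No DFT was run here: OrbMol v2 is a neural network potential fitted to ωB97M-V/def2-TZVPD data; only one starting conformer was followed. The setting, unless another is named: free energy (low modes after Grimme, 1 atm), OrbMol v2, the gas phase, with a barrier measured from the complex of the two partners.

The height of the step comes out as a barrier of 3.9 kcal/mol. The blind forecast of 8.0 kcal/mol for the barrier was 4.1 kcal/mol too high.

The saddle point itself comes next. By bond order is meant the Wiberg bond order from GFN2-xTB, by charge the GFN2-xTB charge, on the potential's geometries. This structure carries a C9-S4 bond order of 0.32 at the transition state beside a C9-Cl5 bond order of 0.54. Across the two partners, the methanethiolate has given up charge at the transition state, and the substrate has taken up charge at the transition state.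

Now we write the distances on the board. For the carbon-chlorine bond we have a C9-Cl5 distance of 1.83 Å at the reactant end of the path and a C9-Cl5 distance of 2.13 Å at the transition state. The forecast of 2.25 Å for C9-Cl5 was 0.12 Å too long, which counts as a hit.

For the carbon-sulfur bond, the optimised structures give a C9-S4 distance of 1.81 Å at the product end of the path and a C9-S4 distance of 2.57 Å at the transition state. The forecast of 2.55 Å for C9-S4 was 0.02 Å too short, which counts as a hit.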